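Which groups sit on or next to the reacting atoms of `C[C:3](=O)[N@H+:8]([O-:2])[C:1]#N>>C[C:3](=O)[NH:8][O:2][C:1]#N`? The steps classed with this one are steps that start from one molecule, taken from a public data set and computed anew; they share one pattern of bonds with it: a carbon-oxygen bond forms and a carbon-nitrogen bond breaks. Of a structure only the changing bonds, and which of them have an atom in common, decide on membership; 10 non-hydrogen atoms is the largest member's size.

N8 is the hub of the reactant. As drawn it carries four substituents: a hydrogen, the acetyl group through its carbonyl carbon C3, the oxygen O2, and the cyano group through C1. C3 bears a methyl group and a doubly bonded oxygen. N8 has a formal positive charge. O2 is bonded to N8 alone and has a formal negative charge, so the molecule is neutral overall, with its two charges on neighbouring atoms.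

How do the two ends of the shift stand to each other? C1 is bonded to N8, and N8 is bonded to O2, so the atom that C1 leaves and the atom that C1 joins are neighbours.

Which bonds change as drawn? N8-C1 breaks and O2-C1 forms, and the cyano group passes from N8 to O2.

What do these atoms bear in the product? O2 now links N8 to the cyano group, N8 is left with its hydrogen and the acetyl group beside O2, and neither atom has a formal charge.

The geometries come from B3LYP-D3(BJ)/def2-SVP; the barriers, electronic energies in the gas phase, count from the minimum at the reactant end of the path.

17.7 kcal/mol at B3LYP-D3(BJ)/def2-SVP, 19.6 kcal/mol at ωB97M-V/def2-TZVP: this step's barrier moves by +1.9 kcal/mol between the two. The class's own record, 145 steps computed alike: a median move of +0.6 kcal/mol, eight of ten from -2.4 kcal/mol to +2.8 kcal/mol: this step lies inside that span. The class's median move, +0.6 kcal/mol, is smaller than the allowance, so it is the allowance that counts; the barrier at ωB97M-V/def2-TZVP of a next step computed alike is estimated by its barrier at B3LYP-D3(BJ)/def2-SVP with the class's median added, give or take 3.0 kcal/mol: in the class itself that held for eight of ten or more of the steps. This step's own barriers, 17.7 kcal/mol at B3LYP-D3(BJ)/def2-SVP and 19.6 kcal/mol at ωB97M-V/def2-TZVP, differ by 1.9 kcal/mol; with the median added the sum reads 18.3 kcal/mol and misses by 1.3 kcal/mol: within the allowance. This step belongs to the 145 steps counted.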